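I stand where the forecaster stood, in front of one drawing: `FC(F)(F)c1ccc([C@@H:3]([O:1][CH:4]=[CH2:9])[CH:7]=[CH2:2])cc1>>FC(F)(F)c1ccc(/[CH:3]=[CH:7]/[CH2:2][CH2:9][CH:4]=[O:1])cc1`. The step drawn here, read from left to right, is a Claisen-type [3,3]-sigmatropic rearrangement of an allyl vinyl or allyl aryl ether, sulfide or amine. The forecaster thought the ring on C3 would matter.

I check the drawing before I go on. O1 is bonded to C3 and to C4. C4 is double-bonded to C9, and C9 is a methylene end. C3 also carries C7, and C7 is double-bonded to C2, a second methylene end. The ring on C3 has six carbons, and the trifluoromethyl group stands opposite the point where C3 is attached. O1-C3 breaks. C9-C2 forms. C4-O1 rises to a double bond, and so does C3-C7. C9-C4 drops to a single bond, and so does C7-C2. In the product, C4 is an aldehyde carbon. That is the bookkeeping, and I commit to it.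

Now the reasoning. The forecaster reasoned that the ring would conjugate with the allyl part as O1-C3 stretched. It thought the ring would spread a partial positive charge building on that allyl part. The forecaster expected the conjugated double bond of the product to help as well. Both effects should lower the barrier relative to an unsubstituted parent. The trifluoromethyl group should temper that help slightly. The boat shape of the reacting ring should add some cost. The forecaster guessed a figure for the barrier from these effects. It expected C9-C2 to stay long at the saddle point. It expected O1-C3 to be stretched well past the stage reached by C9-C2. The forecaster concluded that the transition state would be central overall, with bond breaking advanced and bond making lagging.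

I turn to the calculation, and to the path itself. The saddle point carries a single imaginary frequency of 309i cm-1. Does the path pause anywhere? The path runs in one stage. What moves in that mode? O1-C3 makes up 53% of the stretching of the two forming and breaking bonds in the imaginary mode, and C9-C2 makes up 47% of the stretching of the two forming and breaking bonds in the imaginary mode.

Next, distances. I anchor the breaking bond in the ether, with O1-C3 measuring 1.42 Å at the reactant end of the path. How long is it at the saddle point? The optimised structure has O1-C3 measuring 2.01 Å at the transition state. The forecast of 2.02 Å for O1-C3 proved 0.01 Å too long, which counts as a hit.

Then the new bond. How long is it at the same point? The computed geometry shows C9-C2 measuring 2.60 Å. The forecast of 2.38 Å for C9-C2 proved 0.22 Å too short. The finished bond stands at C9-C2 measuring 1.53 Å at the product end of the path.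

Distances alone leave me short of an answer, so I want bond orders. The charges are IAO charges and the bond orders are of Wiberg's kind, in the IAO basis, at B3LYP-D3(BJ)/def2-SVP. At the saddle point I read O1-C3 with a bond order of 0.36 at the transition state and C9-C2 with a bond order of 0.21. Around them in the ring stand C4-O1 with a bond order of 1.39 and C3-C7 with a bond order of 1.32. The two drawn double bonds of the ether appear as C9-C4 with a bond order of 1.56 and C7-C2 with a bond order of 1.63.

How far has each changing bond come? O1-C3 stands at 62% of its change in bond order, and C9-C2 stands at 21% of its change in bond order. On average the two forming and breaking bonds stand at 42% of their change in bond order. The blind forecast that the transition state would be central holds: the transition state is central. At the transition state, O1-C3 is further along than C9-C2.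

Last, the energies. The setting, unless another is named: free energy (harmonic, 1 M), M06-2X/def2-TZVP//B3LYP-D3(BJ)/def2-SVP, the gas phase, with a barrier measured from the minimum at the reactant end of the path. The transition state computed for this step is a boat. Across the step the calculation gives a reaction energy that comes to -18.5 kcal/mol between the minima at the two ends of the path, in free energy (harmonic, 1 M) at M06-2X/def2-TZVP//B3LYP-D3(BJ)/def2-SVP in the gas phase. For the climb itself I have a barrier that comes to 34.9 kcal/mol above the minimum at the reactant end of the path, in free energy (harmonic, 1 M) at M06-2X/def2-TZVP//B3LYP-D3(BJ)/def2-SVP in the gas phase. The blind forecast of 30.5 kcal/mol for the barrier in free energy (harmonic, 1 M) above the minimum at the reactant end of the path at M06-2X/def2-TZVP//B3LYP-D3(BJ)/def2-SVP in the gas phase proved 4.4 kcal/mol too low.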